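Start with the ring of atoms in which the bonds change, and find it in the reaction as drawn: `C/[N+:9]([O-:4])=[CH:6]/c1ccccc1F.c1coc([C:8]#[CH:2])c1>>C[N:9]1[O:4][C:8](c2ccco2)=[CH:2][C@@H:6]1c1ccccc1F`. As drawn, from left to right, this step is a 1,3-dipolar cycloaddition of a nitrone to an alkyne. Now read the left side with me. In the nitrone, N9 carries O4 and a methyl group, and a double bond joins N9 to C6, which bears the fluorophenyl group. In the alkyne, C2 and C8 share a triple bond, and C8 bears the furan ring. Which bonds are new on the right? C6-C2 is a new bond, and O4-C8 is a new bond. C6-N9 drops to a single bond, and C2-C8 is drawn triple on the left and double on the right. At the saddle point the reacting atoms form a ring of five atoms: C6, C2, C8, O4 and N9.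

The saddle point and the minima on both sides were optimised at B3LYP-D3(BJ)/def2-SVP. The other two levels, B3LYP/def2-SVP and M06-2X/6-31G(d), are single points on those structures. Two questions are open for you. How high is the barrier at each level? And how far apart do the levels put it? What follows is electronic energy at B3LYP-D3(BJ)/def2-SVP in the gas phase, with each barrier counted from the separated molecules, wherever nothing else is named.

Stay on those structures and take the other levels one at a time. What does going to the first of them do to the barrier? From B3LYP-D3(BJ)/def2-SVP to B3LYP/def2-SVP//B3LYP-D3(BJ)/def2-SVP the barrier, counted from the separated molecules, rises by 7.9 kcal/mol; both barriers are in electronic energy in the gas phase. And going to the second? From B3LYP-D3(BJ)/def2-SVP to M06-2X/6-31G(d)//B3LYP-D3(BJ)/def2-SVP the barrier, counted from the separated molecules, rises by 1.9 kcal/mol; both barriers are in electronic energy in the gas phase.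

With the shifts in hand, turn to the barriers themselves. The first single point gives the saddle point an 18.7 kcal/mol barrier in electronic energy above the separated molecules at B3LYP/def2-SVP//B3LYP-D3(BJ)/def2-SVP in the gas phase. The second single point assigns it a 12.7 kcal/mol barrier in electronic energy above the separated molecules at M06-2X/6-31G(d)//B3LYP-D3(BJ)/def2-SVP in the gas phase. The geometry's own level, where both shifts began, gives it a 10.8 kcal/mol barrier in electronic energy above the separated molecules at B3LYP-D3(BJ)/def2-SVP in the gas phase.

Now look past the saddle point to the product, `CN1OC(c2ccco2)=C[C@@H]1c1ccccc1F`, with its new ring. Taking the levels in the same order, you begin with a reaction energy that comes to -38.5 kcal/mol in electronic energy between the separate, relaxed molecules of the two sides at B3LYP/def2-SVP//B3LYP-D3(BJ)/def2-SVP in the gas phase. The second single point brings a reaction energy that comes to -53.1 kcal/mol in electronic energy between the separate, relaxed molecules of the two sides at M06-2X/6-31G(d)//B3LYP-D3(BJ)/def2-SVP in the gas phase. The geometry's own level closes the list with a reaction energy that comes to -45.5 kcal/mol in electronic energy between the separate, relaxed molecules of the two sides at B3LYP-D3(BJ)/def2-SVP in the gas phase. Outside that comparison, ωB97M-V/def2-TZVP, which benchmarks usually find more accurate, gives this step a barrier of 14.9 kcal/mol and a reaction energy of -49.4 kcal/mol on the same geometries.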